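`C[C:1]#[N+:9][O-:8].O=[N+]([O-])c1ccc([C:2](c2ccccc2)=[S:6])cc1`

C1-S6 and O8-C2 are the bonds to look for in this drawing: `C[C:1]#[N+:9][O-:8].O=[N+]([O-])c1ccc([C:2](c2ccccc2)=[S:6])cc1>>C[C:1]1=[N:9][O:8][C@@:2](c2ccccc2)(c2ccc([N+](=O)[O-])cc2)[S:6]1`. The step drawn here, read from left to right, is a 1,3-dipolar cycloaddition of a nitrile oxide to a thiocarbonyl group.

On the left stand two separate molecules. The first, `C[C:1]#[N+:9][O-:8]`, is acetonitrile oxide: a methyl group sits on C1, a triple bond runs from C1 to N9, N9 carries a formal plus charge, and the terminal oxygen O8 carries a formal minus charge. The second, `O=[N+]([O-])c1ccc([C:2](=[S:6])c2ccccc2)cc1`, is a diaryl thioketone: C2 is double-bonded to the sulfur S6 and also carries a phenyl ring and a para-nitrophenyl ring. On the right stands one molecule, `C[C:1]1=[N:9][O:8][C@@:2](c2ccccc2)(c2ccc([N+](=O)[O-])cc2)[S:6]1`, with a five-membered ring made of C1, N9, O8, C2 and S6.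

The new bond C1-S6 joins the nitrile oxide carbon to the sulfur. The new bond O8-C2 joins the nitrile oxide oxygen to the thiocarbonyl carbon. No atom leaves either molecule, and no link between two atoms is lost. S6-C2 drops to a single bond. C1-N9 is drawn triple on the left and double on the right. The formal charges on N9 and O8 are gone in the drawn product. C2 has three neighbours on the left and four different ones on the right, and the product is drawn as a single mirror form at that centre.

The level is B3LYP-D3(BJ)/def2-SVP in the gas phase, for geometries and harmonic frequencies too; a reaction energy here is the product side's energy less the reactant side's, taken between the separate, relaxed molecules of the two sides; throughout this class two molecules become one. A correction of +2.5 kcal/mol leads from this step's reaction energy of -34.4 kcal/mol in electronic energy to -31.9 kcal/mol with zero-point energy. Joining two molecules into one turns part of their free motion into vibrations; each vibration holds zero-point energy even at absolute zero, and the product side carries more of that energy. Over 22,029 computed steps of every class in which two molecules become one (up to 28 non-hydrogen atoms), the median correction is +4.5 kcal/mol, four in five from +3.4 kcal/mol to +5.6 kcal/mol; for a step whose class is not counted, that gives: electronic reaction energy plus 4.5 kcal/mol, margin 1.1 kcal/mol. That margin comes from the classes counted, most of them cycloadditions, and holds less often outside them. In this one class 71 steps are counted: median correction +3.1 kcal/mol, four fifths of them between +2.5 kcal/mol and +4.1 kcal/mol; this step's own correction lies at the lower end of that range. To estimate the reaction energy with zero-point energy of a further step of this class, add 3.1 kcal/mol to its electronic reaction energy and allow 1.0 kcal/mol, that range's farthest reach from its median; neither margin says how accurate a reaction energy is at this level: each measures the spread of the correction. For this step the coarser estimate is -29.9 kcal/mol, the computed value -31.9 kcal/mol: 2.0 kcal/mol away, outside the coarser rule's margin of 1.1 kcal/mol. Worked with the class's median, -34.4 kcal/mol plus 3.1 kcal/mol comes to -31.3 kcal/mol, 0.6 kcal/mol from the computed -31.9 kcal/mol, inside the class's margin of 1.0 kcal/mol; the nearer estimate is the class's. This step's electronic reaction energy is better taken from ωB97M-V/def2-TZVP, which on the same geometries gives -43.2 kcal/mol.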